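Look at the two molecules with me before any energy comes up. The ring partner is `O=c1o[cH:8][cH:5][cH:6][c:9]1F`, a six-membered ring that holds one oxygen and a carbonyl carbon. C9 bears the fluorine and is bonded to that carbonyl carbon. C8 bears a hydrogen and is bonded to the ring oxygen. Between them lie C6 and C5. The other partner is `C[Si](C)(C)[C:1]#[CH:4]`: C1 bears the trimethylsilyl group, and C4 is the end with the hydrogen. What has to happen to reach `C[Si](C)(C)[C:1]1=[CH:4][C@:9]2(F)C(=O)O[C@H:8]1[CH:5]=[CH:6]2`? C9-C4 forms and C8-C1 forms. C4-C1 drops to a double bond, C9-C6 and C8-C5 drop to single bonds, and C6-C5 rises to a double bond.

Now you ask how high the saddle point lies, and at once you meet further questions. High in which kind of energy? Counted from where? Fix a convention: unless something else is named, an energy here is an electronic energy at ωB97M-V/def2-TZVP on geometries from B3LYP-D3(BJ)/def2-SVP in the gas phase, and a barrier is counted from the separated molecules. In that convention the calculation finds a barrier of 19.5 kcal/mol in electronic energy above the separated molecules at ωB97M-V/def2-TZVP//B3LYP-D3(BJ)/def2-SVP in the gas phase.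

Walk through the kinds of energy one by one. What does zero-point energy do? You get a barrier of 20.2 kcal/mol in electronic energy with zero-point energy above the separated molecules at ωB97M-V/def2-TZVP//B3LYP-D3(BJ)/def2-SVP in the gas phase. And enthalpy? The same saddle point has a barrier of 19.7 kcal/mol in enthalpy above the separated molecules at ωB97M-V/def2-TZVP//B3LYP-D3(BJ)/def2-SVP in the gas phase. Next comes the free energy, where the computed value is a barrier of 32.5 kcal/mol in free energy (harmonic, 1 atm) above the separated molecules at ωB97M-V/def2-TZVP//B3LYP-D3(BJ)/def2-SVP in the gas phase.

What is the treatment of low modes after Grimme? Each vibration receives an entropy lying between that of a harmonic oscillator and that of a free rotor, the softer vibrations being placed closer to the rotor, while zero-point energy and enthalpy remain harmonic. With it you read a barrier of 33.5 kcal/mol in free energy (low modes after Grimme, 1 atm) above the separated molecules at ωB97M-V/def2-TZVP//B3LYP-D3(BJ)/def2-SVP in the gas phase. Change the standard state as well, and the result is a barrier of 31.6 kcal/mol in free energy (low modes after Grimme, 1 M) above the separated molecules at ωB97M-V/def2-TZVP//B3LYP-D3(BJ)/def2-SVP in the gas phase.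

Now the starting point of the count. The two partners form a complex on their way to the saddle point, and you may take that complex as your zero. From there the climb is a barrier of 24.0 kcal/mol in electronic energy above the complex of the two partners at ωB97M-V/def2-TZVP//B3LYP-D3(BJ)/def2-SVP in the gas phase. In free energy the same zero yields a barrier of 27.0 kcal/mol in free energy (harmonic, 1 atm) above the complex of the two partners at ωB97M-V/def2-TZVP//B3LYP-D3(BJ)/def2-SVP in the gas phase. How far apart do the two zeros lie on the level of the geometries themselves? There, counted from the complex of the two partners the barrier in electronic energy at B3LYP-D3(BJ)/def2-SVP in the gas phase is 7.0 kcal/mol higher than counted from the separated molecules. Keep basis-set superposition in mind: with a double-zeta basis, partners that sit close use each other's basis functions, so the complex and the saddle point both come out a few kcal/mol too low relative to the separated molecules.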